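`C=[CH:9][C:4](=O)/[C:2](C)=[CH:5]\N`

Two bonds carry the change. C5-C9 forms and C4-C9 breaks. The reactant is `C=[CH:9][C:4](=O)/[C:2](C)=[CH:5]\N`. In it the vinyl carbon C9 is bonded to the carbonyl carbon C4, C4 is bonded to C2, and C2 bears a methyl group and a double bond to C5, the carbon with the amino group.

What does the product look like? On channel 2 it is `C=[CH:9][CH:5](N)[C:2](C)=[C:4]=O`. C9 now sits on C5, C2-C5 drops to a single bond, and C4-C2 rises to a double bond, which leaves C4 doubly bonded both to C2 and to oxygen. The vinyl group has changed places from one carbon to another across C2.

Which atoms take part at the saddle point? C9, C4, C2 and C5: the reacting atoms form a ring of four atoms.

Is there a real fork? C5 in the product bears four different groups: a hydrogen, the amino group, the vinyl group and C2. The product of channel 1 is drawn as `C=[CH:9][C@H:5](N)[C:2](C)=[C:4]=O`, with the configuration at C5 written out; that of channel 2 is `C=CC(N)C(C)=C=O`, drawn with that centre unspecified. But the two channels are one and the same reaction, which gives both enantiomers, and any gap between the channels' numbers comes only from the shapes of the structures computed, not from the hand or stereo mark drawn. The list of changing bonds is the same for both. The whole reaction on channel 1 is `C=[CH:9][C:4](=O)/[C:2](C)=[CH:5]\N>>C=[CH:9][C@H:5](N)[C:2](C)=[C:4]=O`.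

That leaves these questions. Do the two saddle points differ in how far the changing bonds have come? Do they differ in charge? How high is each barrier, and how large is the gap?

A word on the quantities used: charges are IAO charges and bond orders are Wiberg bond orders in the IAO basis, at B3LYP-D3(BJ)/def2-SVP on the data set's geometries.

How far has each saddle point come? The calculation finds that the transition state is central in both channels.

In what are the two saddle points alike? According to the calculation, the two channels are about the same in the share of its change in bond order that C5-C9 has made, the share of its change in bond order that C4-C9 has made, the charge on C9 and the charge on C4, all at the transition state.

What about C5, the carbon that receives the vinyl group? The calculation gives C5 with a charge of 0.09 e at the transition state of channel 2. The other saddle point has C5 with a charge of 0.11 e at the transition state of channel 1.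

Now the energies, and their convention: barriers are counted from the reactant as the data set optimised it on its own; unless something else is named they are given in electronic energy, in the gas phase, at B3LYP-D3/TZVP. The energies are the RGD1 data set's own, at B3LYP-D3/TZVP; the set assigned each saddle point to its reaction with a trained classifier and reports no path followed from any of them at a DFT level; bond orders and charges are ours, at B3LYP-D3(BJ)/def2-SVP on the data set's geometries.

Do the two product sides differ in energy? The calculation finds that the reaction energy in electronic energy at B3LYP-D3/TZVP in the gas phase (between the molecules of the two sides, each as the data set optimised it on its own) on channel 1, 22.6 kcal/mol, and that on channel 2, 22.6 kcal/mol, are about the same.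

How high are the barriers? The calculation finds that going from channel 1 to channel 2 lowers the barrier in electronic energy at B3LYP-D3/TZVP in the gas phase (above the reactant as the data set optimised it on its own) by 1.3 kcal/mol, from 70.4 kcal/mol to 69.1 kcal/mol.

What is the verdict of these numbers? By the computed barriers, channel 2 is favoured over channel 1, of the channels that the data set holds from this reactant, but this ranks saddle points of the same reaction and is not a choice between products.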